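On the left of `COC(OC)[C:4]1([C:9](=O)[N:8]=[N+:6]=[N-:1])CCCC1>>COC(OC)[C:4]1([N:8]=[C:9]=O)CCCC1.[N:6]#[N:1]`, the ring carbon C4 carries a dimethoxymethyl group and the carbonyl carbon C9, and C9 carries the azide chain N8, N6, N1. The step drawn here, read from left to right, is a Curtius rearrangement.

What is the molecule on the left? `COC(OC)[C:4]1([C:9](=O)[N:8]=[N+:6]=[N-:1])CCCC1` is an acyl azide. Its ring has five carbons: C4 and four methylene groups. C4 has four carbon neighbours: two in the ring, the carbon of the dimethoxymethyl group, and C9. That group's carbon holds two methoxy groups and one hydrogen. In the azide chain, N6 has a formal positive charge and the end atom N1 a formal negative charge.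

What stands on the right? There are two molecules. `COC(OC)[C:4]1([N:8]=[C:9]=O)CCCC1` is an isocyanate, and its chain runs from C4 through N8 and C9 to the oxygen. C4 has three carbon neighbours and N8. C9 has two neighbours, N8 and its oxygen. The second molecule is `[N:6]#[N:1]`, dinitrogen, made of N6 and N1.

Which bonds are new, and which are gone? C4-N8 is the new bond. C4-C9 breaks, and C4 passes from C9 to N8. N8-N6 breaks as well, and N8 leaves N6 and N1 behind as a separate molecule.

Which bonds between atoms that stay partners differ in the drawing? C9-N8 is single on the left and rises to a double bond. N6-N1 is double on the left and triple on the right.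

The comparison is of electronic energies in the gas phase; one set of geometries, optimised at B3LYP-D3(BJ)/def2-SVP, serves both levels; reaction energies are differences between the separate, relaxed molecules of the two sides.

For this step the calculation gives a reaction energy of -45.3 kcal/mol at B3LYP-D3(BJ)/def2-SVP and of -50.7 kcal/mol at B3LYP-D3(BJ)/def2-TZVP: the reaction energy shifts by -5.4 kcal/mol.

Over 224 counted steps of this class, the median shift is -4.8 kcal/mol, with eight of ten between -5.4 kcal/mol and -4.5 kcal/mol; this step, one of those counted, lies at the lower end of that span.

With a further step of this class in hand, the estimate of the reaction energy at B3LYP-D3(BJ)/def2-TZVP is the value at B3LYP-D3(BJ)/def2-SVP less 4.8 kcal/mol, give or take 0.6 kcal/mol, as far as that span reaches from the median; the margin is on the shift between the two levels alone, not on how accurate either level is.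

Applied to this step, the rule turns -45.3 kcal/mol into -50.1 kcal/mol (less 4.8 kcal/mol); the calculation at B3LYP-D3(BJ)/def2-TZVP has -50.7 kcal/mol; 0.6 kcal/mol apart, inside the margin.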